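`CC(=O)[C:9]#[N+:8][N-:6]C.c1coc([CH:3]=[O:4])n1`

How do I follow this reaction from the two starting molecules to the new ring, one bond at a time?

Start with the ring of five atoms in which the bonds change: C9, N8, N6, C3 and O4. None of these atoms means anything until you can find it in the structures, so write the reaction down with its labels: `CC(=O)[C:9]#[N+:8][N-:6]C.c1coc([CH:3]=[O:4])n1>>CC(=O)[C:9]1=[N:8][N:6](C)[C@@H:3](c2ncco2)[O:4]1`.

Read the left side slowly, because everything we say later uses these labels. Take the molecule with the two nitrogens. C9 carries the acetyl group and is joined by a triple bond to N8, which has a formal positive charge. N8 is bonded to N6, which has a formal negative charge and carries a methyl group. In the other molecule, C3 is the aldehyde carbon: it has one hydrogen, a double bond to O4 and a single bond to the oxazole ring.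

Now compare the right side, atom by atom. O4 is bonded to C9 and N6 is bonded to C3, and that closes the ring. The acetyl group stays on C9, the methyl group on N6 and the oxazole ring on C3.

Two bonds form: C9-O4 and N6-C3. O4-C3 drops to a single bond. C9-N8 is drawn triple on the left and double on the right.

As drawn, from left to right, this step is a 1,3-dipolar cycloaddition of a nitrile imine to a carbonyl group.

Two conventions apply to everything that comes next. What follows is electronic energy at B3LYP-D3(BJ)/def2-SVP in the gas phase wherever nothing else is named, with each barrier counted from the complex of the two partners. By bond order is meant the Wiberg bond order in the IAO basis, by charge the IAO charge.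

The path has a single stage.

Keep your eye on the atoms that end up bonded, C9 with O4 and N6 with C3. 25% into the stretch of the path in which the bonds change, the electronic energy at B3LYP-D3(BJ)/def2-SVP in the gas phase stands at 9.9 kcal/mol above the complex of the two partners; C9-O4 is 2.37 Å long (bond order 0.09), N6-C3 is 2.33 Å long (0.15).

Where does the transition state lie? The transition state lies at 47% of the stretch of the path in which the bonds change.

How high is that transition state? The calculation gives a 12.3 kcal/mol barrier in electronic energy above the complex of the two partners at B3LYP-D3(BJ)/def2-SVP in the gas phase. Beside it stands a 12.6 kcal/mol barrier in electronic energy above the complex of the two partners at ωB97M-V/def2-TZVP//B3LYP-D3(BJ)/def2-SVP in the gas phase.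

How far have the two forming bonds come at the transition state? The two forming bonds have made 27% of their change in bond order at the transition state, on average: by that measure (under 40% early, over 60% late) it is early; where it lies on the way, in per cent of the stretch, is another measure.

Now return to C9-O4 and N6-C3, on the other side of the transition state. 74% into the stretch of the path in which the bonds change, the electronic energy at B3LYP-D3(BJ)/def2-SVP in the gas phase stands at 1.7 kcal/mol above the complex of the two partners; C9-O4 is 1.72 Å long (bond order 0.66), N6-C3 is 1.88 Å long (0.62).

At 74% of that stretch the path is not yet at its end: the energy there lies 36.1 kcal/mol above the minimum at the product end of the path. For the path as a whole there is a reaction energy of -34.4 kcal/mol in electronic energy between the minima at the two ends of the path at B3LYP-D3(BJ)/def2-SVP in the gas phase. For steps of this kind the more reliable ωB97M-V/def2-TZVP puts the reaction energy about 8 kcal/mol lower than B3LYP-D3(BJ)/def2-SVP does, which would make it about -42 kcal/mol for this step.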